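`Cc1cn2c(cc(C)[c:4]([NH:6][C:7]([c:3]3ccc(N4CCN[C@@H](C)C4)cc3F)=[O:5])[cH:1]2)n1`

At the far end of this drawing lies a piperazine ring with a methyl group on the carbon beside its free amine nitrogen. Its remaining nitrogen is bonded to a benzene ring, across from C3, and a fluorine sits on the ring carbon beside C3. C3 is bonded to the carbonyl carbon C7, which carries O5 and is bonded to N6. N6 holds H6 and is bonded to C4, a ring carbon of a fused imidazopyridine. C1 and a methyl-bearing carbon flank C4, and a further methyl group sits on the imidazole part. The moving part is the bond C7-N6. What happens here is a rotation around the carbon-nitrogen bond in an N-aryl amide. The side of O5 is held by C4 at the start and by H6 at the end. The source of both energies and geometries is a neural network potential, OrbMol v2.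

The forecaster read the start as the usual extended secondary amide, with C3 and C4 pointing opposite ways and H6 facing the ortho fluorine in a weak contact that held the benzoyl ring in plane and lowered the start energy. The methyl beside C4 was taken to turn the fused ring partly out of the amide plane, leaving the nitrogen lone pair available to the carbonyl. Turning about C7-N6 was then seen as breaking the amide resonance, with the nitrogen pyramidalising and the axis stretching at the saddle point. Aryl groups on both nitrogen and carbon competed for conjugation, which argued for a barrier lower than in a simple alkyl amide. The lost contact with fluorine added a little back, and the gas phase offered no stabilisation of the polar start. At the end, H6 was pictured beside O5 with the rings on the same side, forced to twist and partly stack. That crowding was judged to cost energy, with dispersion between the stacked rings recovering part of it, and the end was placed above the start.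

The potential was trained to match ωB97M-V in def2-TZVPD. At the start C7-N6 is 1.36 Å, at the transition state 1.44 Å, at the end 1.38 Å. For the axis at the transition state the guess, 1.44 Å, equals what was computed. At the transition state the torsion O5-C7-N6-H6 comes to 72°; it is about 180° at the start and about 5° at the end, and at the transition state the torsion angle O5-C7-N6-C4 comes to -61°; it is about 0° at the start and about -170° at the end. At the saddle point both groups on N6 lean toward O5, one on each face of the carbonyl plane. At the start the angle sum at N6 is 360°, at the saddle point about 345°, at the end 360°. Only one of the two ways over the top was calculated. At the transition state C7-O5 comes to 1.21 Å; it is 1.22 Å at the start and 1.21 Å at the end, while C7-C3 runs from 1.50 Å through 1.48 Å at the saddle to 1.50 Å. A turn about C4-N6 comes with the motion. The tilt about C4-N6, counted from flat, reads about 10° at the transition state, against about 0° at the start and about 55° at the end. The guess that the methyl turns the fused ring partly out of the amide plane at the start did not hold here. The group joined through C7-C3 turns as well. Values are gas-phase electronic energy, counted from the starting form. The path crosses a 19.3 kcal/mol barrier. The path was traced from a single starting conformer. The second minimum sits 3.0 kcal/mol above the first, leaving 16.3 kcal/mol for the reverse step. The forecast of 16.5 kcal/mol for the barrier turned out 2.8 kcal/mol too low. On the end minus the start the forecaster gave 5.0 kcal/mol, which is 2.0 kcal/mol too high.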